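In the drawing `c1(ccc(cc1)-c1cccnc1C(=O)O)Cn1[c:9]([Cl:6])c(nc1CCCC)CO.[NH:7]1CCCC1>>C(=O)(O)c1c(cccn1)-c1ccc(cc1)Cn1c(nc(CO)[c:9]1[NH+:7]1CCCC1)CCCC.[Cl-:6]`, C9 carries Cl6, and its two ring neighbours are the nitrogen that bears the benzyl group and the carbon that bears the hydroxymethyl group. The substrate's ring has five atoms, two of them nitrogen, with a butyl group on the carbon between the two nitrogens. The benzyl group carries a pyridine ring with a carboxylic acid on it. The pyrrolidine has a five-membered ring of its own. Its nitrogen N7 carries one hydrogen and no formal charge.

The step is an attack by a neutral amine at a chlorine-bearing heteroaryl carbon.

C9-N7 forms and C9-Cl6 breaks. On the product side N7 bears a positive charge and Cl6 is a chloride anion.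

From the structures one would expect a hard step. The forecaster reasoned that this ring was poorly suited to the attack. It reasoned that only the pyridine-like ring nitrogen and the mild pull of the hydroxymethyl group would help. The forecaster argued that no nitro, cyano or carbonyl group was there to stabilise an addition intermediate. It judged that disrupting the ring and separating charge would make the step costly. The forecaster reasoned that such a step should be strongly uphill and should have a late transition state. It expected C9-Cl6 to be well stretched. It expected C9-N7 to be fairly advanced and close to its final length.

Now the structures themselves. The reactant shows C9-Cl6 measuring 1.71 Å in the path's first minimum. At the transition state the calculation has lengths of 1.79 Å for C9-N7 and 1.95 Å for C9-Cl6 at the transition state. The product shows a C9-N7 separation of 1.44 Å in the path's last minimum. On the new bond, the blind forecast of 1.75 Å for C9-N7 at the transition state is 0.04 Å shorter than the calculated value. The forecast of 2.35 Å for C9-Cl6 is 0.40 Å longer than the calculated value.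

The charges and the Wiberg bond orders are from GFN2-xTB. The saddle point carries C9-N7 with a bond order of 0.50 in the transition structure and C9-Cl6 with a bond order of 0.72. Which partner gives up charge there? The pyrrolidine has given up charge at the transition state, and the substrate has taken up charge at the saddle point.

How high is the step? Gas-phase free energy (298 K, 1 atm, low modes after Grimme) is meant, measured from the complex of both partners, unless said otherwise. The source of coordinates and energies is OrbMol v2, a neural network potential. The computation gives a barrier that comes to 36.5 kcal/mol. The blind forecast of 44.0 kcal/mol for the barrier lies 7.5 kcal/mol over the calculated value. For the whole step, the optimised structures give a reaction energy of -13.9 kcal/mol between the minima at either end, where the products lie together as an ion pair. At this level and between these minima, the forecaster's guess of a strongly uphill step does not hold. A single initial conformer underlies the barrier. The potential was trained to match ωB97M-V in def2-TZVPD. One shift fitted to DFT on steps of this kind lowered the energy of the saddle point by three tenths of a kcal/mol.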